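Which bonds change in the reaction `Fc1ccccc1[C:4]#[N+:1][S-:5].C[C:6]#[C:8]Br>>C[c:6]1[c:4](-c2ccccc2F)[n:1][s:5][c:8]1Br`, and how high is its barrier?

Two bonds have to be made, C4-C6 and S5-C8, and two others have to change, C4-N1 and C6-C8, both drawn as triple bonds in the reactants and as ring bonds in the product. Nothing has to be broken outright: every pair of atoms bonded in the reactants stays bonded in the product. The reactant `Fc1ccccc1[C:4]#[N+:1][S-:5]` carries a three-atom chain. C4 stands at one end of it and bears a benzene ring with a fluorine on the neighbouring ring carbon, N1 stands in the middle with a formal positive charge, and S5 stands at the other end with a formal negative charge. The other reactant, `C[C:6]#[C:8]Br`, is an alkyne in which C6 bears a methyl group and C8 bears bromine. The chain has two ends and the alkyne has two carbons, so a ring closes when each end takes one of them: C4 joins C6, the carbon with the methyl group, and S5 joins C8, the carbon with the bromine. N1 gains no new partner and stays between C4 and S5. The product `C[c:6]1[c:4](-c2ccccc2F)[n:1][s:5][c:8]1Br` is a five-membered ring with sulfur and nitrogen as neighbours. In that ring C4 stands between N1 and C6, and C8 stands between C6 and S5. The fluorophenyl ring stays on C4, the methyl group on C6 and the bromine on C8, and N1 and S5 carry no formal charge as drawn in the product. C4-C6 and S5-C8 form in the same step, and what remains is the height of its saddle point.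

Energies are electronic, at B3LYP-D3(BJ)/def2-SVP; the barrier is counted from the complex of the two partners; each number in a solvent rests on single points at the gas-phase geometries and is set against the gas phase; 0.5 kcal/mol or less counts as about the same. The calculation gives this step a barrier of 17.3 kcal/mol in the gas phase. Acetonitrile raises the barrier by 1.3 kcal/mol in the conductor-like model and raises it by 1.3 kcal/mol in SMD. Toluene raises the barrier by 0.7 kcal/mol in the conductor-like model and raises it by 0.9 kcal/mol in SMD. Acetonitrile leaves the barrier 0.6 kcal/mol above where toluene leaves it, both in the conductor-like model. By charge is meant the IAO charge. The labelled atoms are C4, N1 and S5 of the three-atom chain and C6 and C8 of the alkyne; at them C4-C6 and S5-C8 form, and C4-N1 and C6-C8, drawn as triple bonds in the reactants, become bonds of the ring. At the transition state the labelled atoms bear about as much charge, signs aside, as at the reactant end of the path. In every 100 steps computed alike whose labelled atoms bear about as much charge, signs aside, at the transition state, acetonitrile in the conductor-like model lowers the barrier in 47, raises it in 18 and leaves it about the same in 35: this step belongs to the 18 with the higher barrier; in SMD acetonitrile raises this step's barrier.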